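The question set is to follow the step `CC(=O)[CH:7]=[N+:8]=[N-:9].C1COC([C:3]#[CH:1])O1>>CC(=O)[C@@H:7]1[N:8]=[N:9][CH:1]=[C:3]1C1OCCO1` along its path from the reactant end to the product end, and to say where its transition state lies, how high its barrier is and what reaction energy the step has.

At the reactant end two molecules are present, each as drawn. One is `CC(=O)[CH:7]=[N+:8]=[N-:9]`. Its carbon C7 carries one hydrogen and a carbonyl group that bears a methyl group. C7 is double-bonded to N8, and N8 is double-bonded to the end nitrogen N9, so a chain of three atoms runs C7, N8, N9. The other is `C1COC([C:3]#[CH:1])O1`. Its triple bond joins C3 and C1. C1 is the end of the chain and carries one hydrogen. C3 is bonded to a carbon of a five-membered ring that holds two oxygen atoms, and both oxygens are bonded to that carbon.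

As drawn, from left to right, this step is a 1,3-dipolar cycloaddition of a diazo compound to an alkyne.

To follow the changes, bond orders are Wiberg bond orders in the IAO basis and charges are IAO charges.

Reading across the arrow shows what has to happen. Two bonds form, C7-C3 and N9-C1, and they join the ends of the three-atom chain to the two carbons of the triple bond. The new ring holds five atoms: C7, N8, N9, C1 and C3. In the drawn product C7-N8 drops to a single bond, and C3-C1 is drawn double where it was triple. C7 keeps its hydrogen and its carbonyl group, C1 keeps its hydrogen, and C3 keeps the ring with the two oxygens.

Now the path itself. Here the level is B3LYP-D3(BJ)/def2-SVP in the gas phase, energies are told in electronic energy and a barrier is measured from the complex of the two partners, save where something else is named.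

Where does the transition state lie? 34% of the stretch of the path in which the bonds change lies before the transition state.

The atoms to watch are C7 and C3, and N9 and C1. 34% of the way along the stretch of the path in which the bonds change, the electronic energy at B3LYP-D3(BJ)/def2-SVP in the gas phase lies 20.9 kcal/mol above the complex of the two partners; C7-C3 measures 2.21 Å (bond order 0.31), N9-C1 measures 2.25 Å (0.30).

How high is the barrier? The calculation gives a 20.9 kcal/mol barrier at B3LYP-D3(BJ)/def2-SVP in the gas phase, in electronic energy, above the complex of the two partners. Beside it stands a 21.4 kcal/mol barrier at ωB97M-V/def2-TZVP//B3LYP-D3(BJ)/def2-SVP in the gas phase, in electronic energy, above the complex of the two partners.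

How far have the two forming bonds come at the transition state? At the transition state the two forming bonds stand, on average, at 29% of their change in bond order; under 40% counts as early and over 60% as late, so it is early; the per cent of the stretch measures something else, the place on the way.

The path has a single stage.

At the transition state the reacting atoms form a ring of five atoms, and the form is s-trans: the oxygen of the carbonyl group on C7 lies on the side of its bond to C7 away from the double bond C7-N8.

The same four atoms, C7, C3, N9 and C1, now come up once more. 98% of the way along the stretch of the path in which the bonds change, the electronic energy at B3LYP-D3(BJ)/def2-SVP in the gas phase lies 30.6 kcal/mol below the complex of the two partners; C7-C3 measures 1.54 Å (bond order 0.97), N9-C1 measures 1.54 Å (1.03).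

From the point at 98% of that stretch the energy has 11.7 kcal/mol yet to fall to the minimum at the product end of the path. The step comes with a reaction energy of -42.3 kcal/mol at B3LYP-D3(BJ)/def2-SVP in the gas phase, in electronic energy, between the minima at the two ends of the path.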